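What sits on the reacting atoms of these two molecules, and which bonds change between them?

Start with the groups on those atoms, as drawn in `C[N+:5](=[CH2:4])[N-:1]C(=O)C(F)(F)F.Brc1ccc([C:6]#[CH:7])cc1>>C[N:5]1[CH2:4][CH:7]=[C:6](c2ccc(Br)cc2)[N:1]1C(=O)C(F)(F)F`.

The step drawn here, read from left to right, is a 1,3-dipolar cycloaddition of an azomethine imine to an alkyne.

The azomethine imine `[CH2:4]=[N+:5](C)[N-:1]C(=O)C(F)(F)F` offers a chain of three atoms: C4, N5 and N1. C4 is a methylene end with two hydrogens, and it is double-bonded to N5. N5 carries the formal positive charge and a methyl group. N1 carries the formal negative charge and a trifluoroacetyl group, attached through its carbonyl carbon.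

The alkyne `[CH:7]#[C:6]c1ccc(Br)cc1` is terminal. C7 bears one hydrogen, and C6 bears a phenyl ring with a bromine para to the triple bond.

Now the bonds. C4-C7 forms between the methylene end and the hydrogen-bearing alkyne carbon. N1-C6 forms between the acylated nitrogen and the aryl-bearing alkyne carbon. C4-N5 drops to a single bond. C7-C6, a triple bond in the alkyne, stands as a double bond in the product.

The product `CN1CC=C(c2ccc(Br)cc2)N1C(=O)C(F)(F)F` holds a five-membered ring with two neighbouring nitrogens, and neither nitrogen carries a formal charge there.

As its zero a barrier has the separated molecules; barriers are told in electronic energy, at B3LYP-D3(BJ)/def2-SVP; nothing was optimised in a solvent model: the gas-phase geometries are kept, and the energy in such a model is computed on them as they are. This step has a barrier of 6.4 kcal/mol in a conductor-like polarizable continuum model of acetonitrile and one of 5.6 kcal/mol in the SMD (solvation model based on density) continuum model of acetonitrile; that makes a shift of -0.8 kcal/mol. Looking at all 207 counted steps of this class, the shift of the barrier has -0.7 kcal/mol as its median and -1.3 kcal/mol to -0.3 kcal/mol as the span of eight in ten; this step, itself counted, lies within that span. For a further step that belongs to this class, the barrier in the SMD model of acetonitrile is estimated as the one in the conductor-like model of acetonitrile less 0.7 kcal/mol; the margin that goes with the estimate is 0.6 kcal/mol, the span's greatest distance from the median; no error of a continuum model is in that margin, only the spread of the shift; the margin of this class is larger than half of its median shift (0.6 kcal/mol against 0.7 kcal/mol): in eight of ten counted steps the barrier shifts the same way, by -1.3 kcal/mol at one end and -0.3 kcal/mol at the other. Taking this step as the case, 6.4 kcal/mol less 0.7 kcal/mol is 5.7 kcal/mol; in the SMD model of acetonitrile the calculation finds 5.6 kcal/mol; the gap, 0.1 kcal/mol, lies inside the margin; without the 0.7 kcal/mol of the rule the gap is 0.8 kcal/mol. On the same geometries the more reliable ωB97M-V/def2-TZVP puts this step's gas-phase barrier 7.7 kcal/mol higher than B3LYP-D3(BJ)/def2-SVP does.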